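The ring of `O=c1ccc(C(F)(F)F)co1` holds six atoms, one of them oxygen, and a trifluoromethyl group sits on one of its carbons. The partner is `C#CBr`, and the reaction as drawn is `O=c1o[cH:7][c:1](C(F)(F)F)[cH:6][cH:5]1.Br[C:3]#[CH:8]>>O=C1O[C@@H:7]2[C:1](C(F)(F)F)=[CH:6][C@H:5]1[CH:8]=[C:3]2Br`. Two bonds form, C5-C8 and C7-C3. The bromine stays on C3. C1 bears the varied group and forms no new bond, but it stands next to C7, the reacting carbon that also carries the ring oxygen. C5, at the other reacting end of the ring, stands beside the carbonyl carbon. In the drawn product, C6-C1 rises to a double bond, C5-C6 and C1-C7 drop to single bonds, and C3-C8 drops from a triple to a double bond. The second member, `O=c1[cH:5][cH:6][c:1](-c2ccccc2)[cH:7]o1`, carries a phenyl group on C1 and differs in nothing else.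

The forecaster reasoned that the ring would accept electron density from the alkyne. It reasoned that the trifluoromethyl group would pull density out of the ring and lower its accepting orbital. It argued that this group would also unsettle the ground state of the ring, and that less stabilization would then be lost on the way to the transition state. The phenyl group was thought to stabilize that ground state by conjugation. The forecaster expected it to stay conjugated at the transition state and to give the ring no help as an acceptor. The forecaster concluded that the trifluoromethyl member would have the lower barrier, and that the position of the group on C1 would temper the gap.

What follows is electronic energy at ωB97M-V/def2-TZVP on geometries from B3LYP-D3(BJ)/def2-SVP in the gas phase wherever nothing else is named, with each barrier counted from the separated molecules. On the direction of the effect, the blind forecast that the trifluoromethyl member would have the lower barrier does not hold: the barrier in electronic energy above the separated molecules at ωB97M-V/def2-TZVP//B3LYP-D3(BJ)/def2-SVP in the gas phase for the phenyl member, 21.0 kcal/mol, is lower than that for the trifluoromethyl member, 23.0 kcal/mol. As for the size of the effect, the blind forecast of 2.0 kcal/mol for the gap by which the trifluoromethyl member would lie below the other, both barriers taken in electronic energy above the separated molecules at ωB97M-V/def2-TZVP//B3LYP-D3(BJ)/def2-SVP in the gas phase, came out 4.0 kcal/mol too large. Stated as one difference between the two members, the barrier in electronic energy above the separated molecules at ωB97M-V/def2-TZVP//B3LYP-D3(BJ)/def2-SVP in the gas phase of the phenyl member lies 2.0 kcal/mol below that of the trifluoromethyl member.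

The saddle points come next. By bond order is meant the Wiberg bond order in the IAO basis, by charge the IAO charge, at B3LYP-D3(BJ)/def2-SVP. Across the pair, the transition state is early in both members. The varied group stands next to C7, and the question turns to C7-C3 and then to C5-C8. For the member with the trifluoromethyl group, C7-C3 and C5-C8 are about equally far along at the transition state of the trifluoromethyl member. How evenly the two new bonds develop in each member is a further question, and here the synchronicity at the transition state of the phenyl member, 0.89, is smaller than that at the transition state of the trifluoromethyl member, 0.96. The two members are about the same in the mean share of their change in bond order that the two forming bonds have made, the charge on C5, the charge on C7, the charge on C8 and the charge on C3, all at the transition state.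

The end of the step can be set beside these saddle points. There, the reaction energy in electronic energy between the separate, relaxed molecules of the two sides at ωB97M-V/def2-TZVP//B3LYP-D3(BJ)/def2-SVP in the gas phase for the trifluoromethyl member, -45.4 kcal/mol, is higher than that for the phenyl member, -46.9 kcal/mol. Finally, the barrier in electronic energy above the separated molecules at B3LYP-D3(BJ)/def2-SVP in the gas phase for the phenyl member, 16.6 kcal/mol, is lower than that for the trifluoromethyl member, 18.3 kcal/mol.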